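The forecaster's first thought on seeing the structures was of a four-centre fragmentation. I start there too, with what is drawn. The reactant is `N#CC[C@H](N)O`. With labels it reads `N#[C:1][CH2:4][C@H:3](N)[OH:9]`. C1 is the carbon of the cyano group. C4 is the methylene carbon next to it. C3 carries the amino group and the hydroxyl oxygen O9. The products are `C=CN` and `N#CO`.

I list the changes. O9-C1 forms. C4-C1 breaks. C3-O9 breaks. C3-C4 rises to a double bond. No hydrogen moves. The reacting atoms C1, C4, C3 and O9 close a ring of four atoms at the transition state.

Now the forecast, step by step. The forecaster reasoned that a ring of four reacting atoms would carry a large intrinsic penalty. It thought that no ring of six would be open, since no hydrogen is transferred. The forecaster judged that the substituents would help only somewhat. The amino group on C3 was expected to steady positive character at C3 as the carbon-oxygen bond stretches. The cyano carbon was expected to be electrophilic enough to take the incoming oxygen. Breaking a carbon-carbon bond and a carbon-oxygen bond in one such geometry should still be costly, the forecaster argued, and it expected a barrier beyond ordinary thermal chemistry.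

Then its geometry. The forecaster reasoned that C3-O9 should stretch readily, since that bond is polar and assisted by the amino group. It thought that C4-C1 would be the less polarised bond, yet it expected a clear stretch there as well. The forecaster pictured both breaking bonds as substantially but not completely gone, with the new bond partly made. From that the forecaster concluded that the saddle point would be central.

That is the forecast. I turn to the calculation and take the geometry first.

I begin with the carbon-oxygen bond. The optimised reactant has a C3-O9 distance of 1.42 Å at the reactant end of the path. At the saddle point I find a C3-O9 distance of 2.02 Å at the transition state. For this length, the forecast of 1.95 Å for C3-O9 is 0.07 Å shorter than the calculated value and counts as a hit.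

Next the carbon-carbon bond to the cyano group. It starts from a C4-C1 distance of 1.46 Å at the reactant end of the path. The saddle point has a C4-C1 distance of 1.56 Å at the transition state. The forecast of 2.10 Å for C4-C1 is 0.54 Å longer than the calculated value.

The third bond is the new one. The computed structure shows an O9-C1 distance of 1.60 Å, on the way to an O9-C1 distance of 1.28 Å at the product end of the path. The mode that crosses the saddle has a single imaginary frequency of 598i cm-1. In that mode, O9-C1 makes up 54% of the stretching of the three forming and breaking bonds in the imaginary mode, and C4-C1 makes up 7% of the stretching of the three forming and breaking bonds in the imaginary mode.

How far has each bond come? I need a convention before I answer: bond orders are Wiberg bond orders in the IAO basis and charges are IAO charges, at B3LYP-D3(BJ)/def2-SVP. For the carbon-oxygen bond, C3-O9 has covered 67% of the way to its product bond order at the transition state. For the carbon-carbon bond, C4-C1 has covered 18% of the way to its product bond order. For the new bond, O9-C1 has covered 49% of the way to its product bond order. The two breaking bonds can be set side by side: the bond order of C3-O9 at the transition state, 0.33, is smaller than that of C4-C1, 0.87. As for the sequence, along the path C3-O9 changes before C4-C1. About the overall form, the path runs in two stages through a single transition state, with no minimum between them. I also note a synchronicity of 0.70 at the transition state. And the mean: on average the three forming and breaking bonds stand at 45% of their change in bond order at the transition state. Where the saddle point sits on the path comes next: the blind forecast that the transition state would be central holds: the saddle point is central.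

Only the energy is left. I fix the convention once: energies are given in electronic energy at ωB97M-V/def2-TZVP//B3LYP-D3(BJ)/def2-SVP in the gas phase, unless something else is named, and a barrier is counted from the minimum at the reactant end of the path. The two ends of the path are separated by a 24.6 kcal/mol reaction energy in electronic energy between the minima at the two ends of the path at ωB97M-V/def2-TZVP//B3LYP-D3(BJ)/def2-SVP in the gas phase. How high is the climb? The calculation gives a barrier in electronic energy above the minimum at the reactant end of the path at ωB97M-V/def2-TZVP//B3LYP-D3(BJ)/def2-SVP in the gas phase that comes to 69.4 kcal/mol. On that height, the blind forecast of 62.0 kcal/mol for the barrier in electronic energy above the minimum at the reactant end of the path at ωB97M-V/def2-TZVP//B3LYP-D3(BJ)/def2-SVP in the gas phase lies 7.4 kcal/mol under the calculated value.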